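The question is what the transition state of the step `O=[S@@:1]1[O:8][CH2:9][CH:6]=[CH:2][C@H:4]1c1ccccc1F>>O=[S:1]=[O:8].Fc1ccccc1/[CH:4]=[CH:2]\[CH:6]=[CH2:9]` looks like and how high its barrier stands.

On seeing the structures, the forecaster reasoned that the six-membered ring would unravel in a single pericyclic event, with six electrons moving in a cycle and no intermediate. As drawn, from left to right, this step is a retro-hetero-Diels-Alder loss of sulfur dioxide from a sultine to a diene.

The ring as drawn holds S1, O8, C9, C6, C2 and C4. C4 carries the fluorophenyl group, and C9 is a methylene end bearing only hydrogens. C4-S1 and C9-O8 break, C2-C6 drops to a single bond, and C4-C2, C6-C9 and O8-S1 rise to double bonds.

The forecaster reasoned that the carbon-sulfur bond would be long and weak. It thought that the aryl group on C4 would conjugate with the developing allylic character and help that bond loosen. The forecaster judged that the carbon-oxygen bond would be shorter and stronger, and that C9 would give it no such help. Both bonds should be clearly stretched at the saddle point, each by its own amount. For the height of the barrier, the forecaster argued that sulfur dioxide would be a very stable small molecule, and that the diene would gain conjugation extended into the aryl ring. It reasoned that the released gas should favour the products strongly. The aryl group at C4 should also pull the barrier down somewhat. The forecaster concluded that a step with such a driving force should have its transition state around the middle of the path.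

The calculation locates a saddle point with a single imaginary frequency of 411i cm-1. Along the path the bonds change in one stage.

Take the carbon-sulfur bond next. The optimised ring has C4-S1 at 1.89 Å at the reactant end of the path, and the saddle point has C4-S1 at 2.42 Å at the transition state. The forecast of 2.35 Å for C4-S1 came out 0.07 Å too short, which counts as a hit.

The bond to oxygen comes next. The ring holds C9-O8 at 1.43 Å at the reactant end of the path, and the saddle point holds C9-O8 at 1.90 Å at the transition state. The forecast of 2.02 Å for C9-O8 came out 0.12 Å too long, which counts as a hit.

The electronic structure of this point gives a second view of the same bonds. The charges are IAO charges and the bond orders are of Wiberg's kind, in the IAO basis, at B3LYP-D3(BJ)/def2-SVP. The saddle point carries C4-S1 with a bond order of 0.33 at the transition state and C9-O8 with a bond order of 0.45. Around the rest of the ring stand C4-C2 with a bond order of 1.34, C6-C9 with a bond order of 1.36 and C2-C6 with a bond order of 1.49. The link between sulfur and oxygen appears as O8-S1 with a bond order of 1.10.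

The charges at the oxygen end of the ring can be read in the same way. The reactant has O8 with a charge of -0.56 e at the reactant end of the path and C9 with a charge of -0.06 e. The saddle point has O8 with a charge of -0.66 e at the transition state and C9 with a charge of -0.12 e.

The motion across the saddle point divides between the two breaking bonds. Here C4-S1 makes up 16% of the stretching of the two breaking bonds in the imaginary mode, and C9-O8 makes up 84% of the stretching of the two breaking bonds in the imaginary mode.

How far have these bonds come? C4-S1 has covered 61% of the way to its product bond order at the transition state, and C9-O8 has covered 53% of the way to its product bond order. The two breaking bonds have made 57% of their change in bond order on average. On the place of this point along the path, the blind forecast that the transition state would be central holds: this is a central transition state.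

That leaves the energy. Barriers are counted from the minimum at the reactant end of the path; unless something else is named they are given in free energy (harmonic, 1 M), in the gas phase, at ωB97M-V/def2-TZVP//B3LYP-D3(BJ)/def2-SVP. The transition state computed for this step is the endo one; the exo one lies lower in energy. The climb to the saddle point comes out as a barrier of 27.8 kcal/mol in free energy (harmonic, 1 M) above the minimum at the reactant end of the path at ωB97M-V/def2-TZVP//B3LYP-D3(BJ)/def2-SVP in the gas phase. The blind forecast of 23.0 kcal/mol for the barrier in free energy (harmonic, 1 M) above the minimum at the reactant end of the path at ωB97M-V/def2-TZVP//B3LYP-D3(BJ)/def2-SVP in the gas phase came out 4.8 kcal/mol too low.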